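`CO[B:9](OC)[CH2:4][CH:5]=[CH2:7].CC[CH:2]=[O:1]`

Six atoms, B9, C4, C5, C7, C2 and O1, make up the ring in which the bonds change in `CO[B:9](OC)[CH2:4][CH:5]=[CH2:7].CC[CH:2]=[O:1]>>CC[C@H:2]([CH2:7][CH:5]=[CH2:4])[O:1][B:9](OC)OC`. The boron partner is dimethyl allylboronate: B9 bears two methoxy groups and an allyl chain, joined to boron through the methylene carbon C4, with C5 in the middle of the chain and the terminal methylene carbon C7 at its end, double-bonded to C5. The other partner is propanal, whose carbonyl carbon C2 bears a hydrogen and an ethyl group and whose carbonyl oxygen is O1. Apart from hydrogen, C4, C5 and C7 carry no group. Two new bonds form in one step: B9-O1 joins the carbonyl oxygen to boron, and C7-C2 joins the terminal methylene carbon to the carbonyl carbon. In the same step C4-B9 breaks, O1-C2 drops to a single bond, C7-C5 drops to a single bond, and C5-C4 rises to a double bond. In the product, B9 bears three oxygens, O1 among them, and C2, now a stereocentre as drawn, bears O1 and the chain through C7, which ends in a new terminal alkene at C4.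
For this reaction's class there is a card (the numbers of one class's reactions, counted together), made from 37 reactions that we computed ourselves; as drawn, each is an allylboration of an aldehyde; these reactions all pair 2-allyl-1,3,2-dioxaborolane with an aliphatic aldehyde, or a dimethyl allylic boronate with an aliphatic aldehyde or oxazole-2-carbaldehyde; for each the path counted is the one that passes through a boat-shaped saddle point. At ωB97M-V/def2-TZVP//B3LYP-D3(BJ)/def2-SVP in the gas phase, all energies are electronic; a barrier counts from the separated molecules. From 9.1 kcal/mol to 14.3 kcal/mol run the middle eight tenths of the card's barriers; the median of all is 11.7 kcal/mol. The card checks itself: one member is left out and estimated by the median of the rest, and so each in turn; the mean miss is 1.8 kcal/mol, and 62% of the members are met within two kcal/mol. Left out in its turn, this reaction is given 11.7 kcal/mol. 12.4 kcal/mol is the barrier from this reaction's own calculation. Of the card's barriers eight in ten fill a range, and this one lies inside it. 0.7 kcal/mol too low: so the estimate came out, a miss smaller than the card's mean error of 1.8 kcal/mol. At the saddle point, for C7-C2 the card's middle eight tenths run from 2.22 Å to 2.38 Å, the card's estimate is 2.28 Å, the calculated length 2.25 Å; for B9-O1 the card's middle eight tenths run from 1.52 Å to 1.62 Å, the card's estimate is 1.57 Å, the calculated length 1.55 Å; for C4-B9 the card's middle eight tenths run from 1.72 Å to 1.81 Å, the card's estimate is 1.77 Å, the calculated length 1.78 Å.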